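`[Au+:3]<-1(<-[C:5](#[C:2]1c1cc(ccc1[NH2:1])[C@@]12C(=O)N(CC)C([C@H]2C1)=O)C)<-[C:4]1N(c2c(cccc2C(C)C)C(C)C)C=CN1c1c(C(C)C)cccc1C(C)C`

Our organic partner is an aryl alkyne, held side-on on Au3 through C2 and C5. C2 carries the aromatic ring, C5 carries a methyl group, and the ring carbon next to the one bearing C2 carries the amino group of N1. We write the whole step on the board: `[Au+:3]<-1(<-[C:5](#[C:2]1c1cc(ccc1[NH2:1])[C@@]12C(=O)N(CC)C([C@H]2C1)=O)C)<-[C:4]1N(c2c(cccc2C(C)C)C(C)C)C=CN1c1c(C(C)C)cccc1C(C)C>>[Au:3](<-[C:4]1N(C=CN1c1c(cccc1C(C)C)C(C)C)c1c(C(C)C)cccc1C(C)C)[C:2]1=[C:5](C)[NH2+:1]c2c1cc(cc2)[C@]12C(=O)N(CC)C([C@H]1C2)=O`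

Para to N1, the aromatic ring bears a five-membered imide with an ethyl group on its nitrogen, and that imide is fused to a three-membered ring. What happens here is the attack of an ortho heteroatom on an aryl alkyne bound to gold. We turn to the metal. The ligands on Au3 at the start include a bis(diisopropylphenyl) imidazolylidene carbene. C4 is the carbon of that ligand attached to Au3, and its five-membered ring has two nitrogens flanking C4. Coordinates and energies come from OrbMol v2 (a neural network potential). Now we follow the atoms that move, namely N1, C5, C2 and Au3. In the drawing C5-N1 forms while Au3-C5 breaks. In the end structure, N1, C5, C2 and two aromatic carbons make up a new five-membered ring, Au3 sits on C2 alongside C4, and N1 keeps both its hydrogens. The system bears one positive charge in all, and no counterion was included.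

The drawing leaves several questions open on our board. How far has N1 travelled at the top, and how much has Au3 let go of C5? Does Au3 settle onto C2 early or late? Does the C2-C5 link stretch much by the top? Does the carbene stay firmly attached throughout, and does the axis through Au3 stay straight? What does the climb cost?

We take the shape first, starting with the two atoms that trade partners. At the outset Au3-C5 is 2.23 Å, at the top 2.70 Å, at the finish 3.05 Å. At the top C5-N1 is 2.28 Å, at the finish 1.52 Å. Now we look at the atom that stays on the metal. Au3-C2 measures 2.08 Å at the top, against 2.22 Å at the outset and 2.04 Å at the finish. Au3-C4 is 2.04 Å at the outset, 2.03 Å at the top and 2.04 Å at the finish. Then we look along the former alkyne. C2-C5 is 1.26 Å at the top, against 1.23 Å at the outset and 1.33 Å at the finish. The angle Au3-C2-C5 reads 105° at the top, against 74° at the outset and 129° at the finish. The angle C4-Au3-C2 is 177° both at the top and at the finish.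

Now we turn to the energies. OrbMol v2 approximates ωB97M-V/def2-TZVPD, and a small network trained at that level on like steps corrected the electronic energies. The electronic energies hold no zero-point energy. Counting starts at the first minimum, in gas-phase electronic energy. We climb to a saddle point 13.0 kcal/mol above the start. A single starting conformer underlies the barrier. The end lies 6.5 kcal/mol below the start. We also write down a return barrier of 19.5 kcal/mol.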